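`C/[N+:5]([O-:8])=[CH:7]/C1CC1.C1[CH:6]=[CH:3]1`

The bonds change in a ring of five atoms: C7, N5 and O8 from one partner, C3 and C6 from the other. The first partner is `C/[N+:5]([O-:8])=[CH:7]/C1CC1`. In it N5 carries a methyl group and a formal positive charge, O8 carries the negative charge, and C7 is doubly bonded to N5 and bears a cyclopropyl group. The second partner is `C1[CH:6]=[CH:3]1`, a ring of three carbons with its double bond between C6 and C3. The product is `C[N:5]1[O:8][C@H:3]2C[C@H:6]2[C@H:7]1C1CC1`.

Reading the drawings side by side gives the list of changes. C7-C6 forms and O8-C3 forms, and these two new bonds close the ring. C7-N5 drops to a single bond, and C6-C3 drops to a single bond as well. The small carbon ring stays intact and ends up fused to the new ring along C6-C3. The calculation follows the exo way of bringing the partners in.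

That leaves the things a drawing cannot tell. How long are the two new bonds at a given place along the path, and what is the energy there? Where does the transition state lie? How high is the barrier? Does the path have one stage or two?

Two conventions are needed to read what comes next. On the bonds, the bond orders are of Wiberg's kind, in the IAO basis. On the energies, energies are given in electronic energy at B3LYP-D3(BJ)/def2-SVP in the gas phase, unless something else is named, and a barrier is counted from the complex of the two partners.

Start on the reactant side of the path and look at the two gaps that have to close, carbon to carbon on one side of the ring and oxygen to carbon on the other. In the computed path, 26% into the stretch of the path in which the bonds change, the electronic energy at B3LYP-D3(BJ)/def2-SVP in the gas phase stands at 9.5 kcal/mol above the complex of the two partners; C7-C6 is 2.48 Å long (bond order 0.16), O8-C3 is 2.29 Å long (0.18).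

The next thing to find is the top of the hill. Following the path onward, the transition state lies at 38% of the stretch of the path in which the bonds change. As for the two new bonds there, C7-C6 and O8-C3 are about equally far along at the transition state. On the character of this saddle point, judged by how far the bond changes have come, the transition state is early.

Now move past the top and look at the same two gaps again, with the energy alongside. The calculation finds that 48% into the stretch of the path in which the bonds change, the electronic energy at B3LYP-D3(BJ)/def2-SVP in the gas phase stands at 9.3 kcal/mol above the complex of the two partners; C7-C6 is 2.20 Å long (bond order 0.42), O8-C3 is 2.08 Å long (0.40).

The midpoints of the two new bonds come next on the way to the product. For the carbon-carbon bond, C7-C6 reaches half of its change at 53% of the stretch of the path in which the bonds change. For the oxygen-carbon bond, O8-C3 reaches half of its change at 55% of that stretch. On the overall form of the path, the path runs in one stage.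

What remains is the height of the hill. The path itself shows a 10.7 kcal/mol barrier in electronic energy above the complex of the two partners at B3LYP-D3(BJ)/def2-SVP in the gas phase. An energy taken on the same geometries with the second method yields a 13.6 kcal/mol barrier in electronic energy above the complex of the two partners at ωB97M-V/def2-TZVP//B3LYP-D3(BJ)/def2-SVP in the gas phase.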